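Bonds to make and break in `C/[N:8]=[C:5](\C)[O:6][c:7]1ccccc1C(F)(F)F>>C[N:8]([C:5](C)=[O:6])[c:7]1ccccc1C(F)(F)F`: C7-N8 has to form and C7-O6 has to break. The step drawn here, read from left to right, is a Chapman rearrangement. On the left stands `C/[N:8]=[C:5](\C)[O:6][c:7]1ccccc1C(F)(F)F`, one neutral molecule, an aryl imidate. C5 is the imidate carbon: a double bond joins it to N8, a single bond joins it to O6, and O6 carries the benzene ring through C7. C7 is a ring carbon, and the ring carbon next to it bears the trifluoromethyl group, ortho to the oxygen link. A methyl group sits on C5, and another sits on N8. On the right stands `C[C:5](=[O:6])[N:8](C)[c:7]1ccccc1C(F)(F)F`, again one neutral molecule and an isomer of it, a tertiary amide with an acetyl group on N8. Here the ring hangs on N8 through the new bond to C7, and O6 has no bond to the ring at all: it is the carbonyl oxygen on C5. O6-C5 rises to a double bond and C5-N8 drops to a single bond. N8 goes from two bonded neighbours to three, and O6 from two to one. Seen from the ring, the atom on C7 changes from oxygen to nitrogen, and the ortho trifluoromethyl group now stands beside an amide nitrogen and no longer beside an imidate oxygen. A reaction energy here is the product side's energy less the reactant side's, taken between the reactant and the product, each at its lowest located minimum; in this class one molecule becomes another; everything here is at B3LYP-D3(BJ)/def2-SVP in the gas phase, the geometries and harmonic frequencies too. The correction of this step is +0.6 kcal/mol: its reaction energy is -17.6 kcal/mol in electronic energy and -17.0 kcal/mol with zero-point energy. Zero-point energy is what vibrations hold even at absolute zero; no molecule is gained or lost here, so the correction reflects stiffer or softer vibrations, not more or fewer of them. Across all classes, over 14,077 computed steps in which one molecule becomes another (none larger than 26 non-hydrogen atoms), the corrections centre on a median of 0.0 kcal/mol, with four in five between -0.9 kcal/mol and +1.8 kcal/mol; for any such step of a class not counted here the electronic reaction energy stands as the estimate; margin 1.8 kcal/mol. For the 151 steps counted in this class alone the correction has a median of +0.6 kcal/mol and spans +0.3 kcal/mol to +0.8 kcal/mol in four cases of five; this step lies inside that range. Knowing the class sharpens the estimate: add 0.6 kcal/mol to the electronic reaction energy of a further step to reach the one with zero-point energy, margin 0.3 kcal/mol, as far as that range reaches from the median; such a margin covers the correction alone and says nothing of how accurate either reaction energy is. On this step the coarser rule adds nothing: -17.6 kcal/mol against -17.0 kcal/mol computed, 0.6 kcal/mol apart, inside the coarser rule's margin of 1.8 kcal/mol. The class's rule on this step: -17.6 kcal/mol plus 0.6 kcal/mol gives -17.0 kcal/mol, which is the computed value to the tenth; on this step the class's rule is the closer of the two.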